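Student: How high is the barrier when `ClC1=CC=CC1` adds to `O=C1C=CC(=O)C(F)=C1`, and which of the numbers I see quoted is the one to use?

Tutor: Begin with the drawn structures, `Cl[C:4]1=[CH:9][CH:8]=[CH:7]C1.O=C1C=C(F)C(=O)[CH:3]=[CH:1]1>>O=C1C=C(F)C(=O)[C@H:3]2[C@H:7]3C[C@:4](Cl)([CH:9]=[CH:8]3)[C@@H:1]12`. C4 carries the chlorine atom and is joined to the ring methylene group, as is C7 at the other end of the chain C4, C9, C8, C7. C1 and C3 each sit next to a carbonyl group, and the fluorine stands on the other double bond of that ring. C4-C1 forms and C7-C3 forms, C9-C8 rises to a double bond, C4-C9, C7-C8 and C1-C3 drop to single bonds, and the exo transition state has a ring of six reacting atoms.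

The forecaster reasoned that the two carbonyl groups and the fluorine should bring the frontier orbitals of the partners near each other. It thought that the five-membered ring should already have the shape needed, and that the chlorine on C4 would add somewhat to the climb. For the reaction energy, the forecaster argued that two new sigma bonds would outweigh two lost pi bonds, with the bicyclic frame and the lost conjugation expected to take some of that back.

One convention comes before any value: unless something else is named, an energy here is an electronic energy at ωB97M-V/def2-TZVP on geometries from B3LYP-D3(BJ)/def2-SVP in the gas phase, and a barrier is counted from the separated molecules. In that convention the saddle point has a barrier in electronic energy above the separated molecules at ωB97M-V/def2-TZVP//B3LYP-D3(BJ)/def2-SVP in the gas phase that comes to 12.7 kcal/mol. On the height of the climb, the blind forecast of 14.0 kcal/mol for the barrier in electronic energy above the separated molecules at ωB97M-V/def2-TZVP//B3LYP-D3(BJ)/def2-SVP in the gas phase lies 1.3 kcal/mol over the calculated value and counts as a hit. The blind forecast of -28.0 kcal/mol for the reaction energy in electronic energy between the separate, relaxed molecules of the two sides at ωB97M-V/def2-TZVP//B3LYP-D3(BJ)/def2-SVP in the gas phase lies 1.2 kcal/mol under the calculated value and counts as a hit.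

Now change the kind of energy. With the vibrational ground level included, the calculation finds a barrier in electronic energy with zero-point energy above the separated molecules at ωB97M-V/def2-TZVP//B3LYP-D3(BJ)/def2-SVP in the gas phase that comes to 14.4 kcal/mol. The thermal terms then lead to a barrier in enthalpy above the separated molecules at ωB97M-V/def2-TZVP//B3LYP-D3(BJ)/def2-SVP in the gas phase that comes to 13.8 kcal/mol. Next comes a barrier in free energy (harmonic, 1 atm) above the separated molecules at ωB97M-V/def2-TZVP//B3LYP-D3(BJ)/def2-SVP in the gas phase that comes to 28.3 kcal/mol. Treating the soft vibrations differently yields a barrier in free energy (low modes after Grimme, 1 atm) above the separated molecules at ωB97M-V/def2-TZVP//B3LYP-D3(BJ)/def2-SVP in the gas phase that comes to 28.8 kcal/mol. The standard state of a free energy for dissolved species is a fixed concentration of one mole per litre for every species, where the gas convention fixes a pressure. With that state the same saddle point shows a barrier in free energy (low modes after Grimme, 1 M) above the separated molecules at ωB97M-V/def2-TZVP//B3LYP-D3(BJ)/def2-SVP in the gas phase that comes to 26.9 kcal/mol.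

Then change the level: keeping the structures of the saddle point and of the minima on both sides as B3LYP-D3(BJ)/def2-SVP gave them, the barrier in electronic energy above the separated molecules in the gas phase is 6.2 kcal/mol at B3LYP-D3(BJ)/def2-SVP, 12.6 kcal/mol at ωB97X-D/6-311+G(d,p), 15.5 kcal/mol at ωB97X-D/def2-TZVP and 12.7 kcal/mol at ωB97M-V/def2-TZVP. Against the geometry's own level, going from B3LYP-D3(BJ)/def2-SVP to ωB97X-D/def2-TZVP//B3LYP-D3(BJ)/def2-SVP, in electronic energy in the gas phase, raises the barrier, counted from the separated molecules, by 9.3 kcal/mol.

The medium is the remaining setting. For acetonitrile, going from the gas phase to the SMD (solvation model based on density) continuum model of acetonitrile at B3LYP-D3(BJ)/def2-SVP, in electronic energy, moves the barrier, counted from the separated molecules, by 0.5 kcal/mol, which counts as about the same. For toluene, going from the gas phase to the SMD (solvation model based on density) continuum model of toluene at B3LYP-D3(BJ)/def2-SVP, in electronic energy, raises the barrier, counted from the separated molecules, by 1.4 kcal/mol.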